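`CC(=O)/[CH:5]=[N+:2](\C)[CH2-:6].CO[CH:1]=[CH2:9]`

Student: How is the five-membered ring of this product built, and how high is the climb to it?

Tutor: Begin with the bonds: C5-C1 and C6-C9 are the two that have to be made in `CC(=O)/[CH:5]=[N+:2](\C)[CH2-:6].CO[CH:1]=[CH2:9]>>CO[C@@H:1]1[C@H:5](C(C)=O)[N:2](C)[CH2:6][CH2:9]1`. No bond has to break outright, and in the alkene C1-C9 drops to a single bond, as does N2-C5 in the other partner.

Now read the partners. In `CC(=O)/[CH:5]=[N+:2](\C)[CH2-:6]`, N2 bears the positive formal charge and a methyl group, C6 is the methylene carbon with the negative formal charge, and C5 carries a hydrogen and an acetyl group. In `CO[CH:1]=[CH2:9]`, C1 carries the methoxy group and C9 is the methylene end. The new bonds join C5 to the carbon with the methoxy group and C6 to the methylene end. Follow the atoms round and the ring of the product reads N2, C5, C1, C9, C6, with the acetyl group and the methoxy group on neighbouring carbons. The transition state treated in the calculation has the shape endo, with the carbonyl of the acetyl group s-cis to the reacting N2-C5 double bond.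

The step drawn here, read from left to right, is a 1,3-dipolar cycloaddition of an azomethine ylide to an alkene.

Three things are still open. Where on the path does the transition state lie? How high does the energy stand there? And do C5-C1 and C6-C9 change together, or one after the other?

Two conventions are needed for the walk along the path. The level is B3LYP-D3(BJ)/def2-SVP in the gas phase and the energies are given in electronic energy, unless something else is named; a barrier is counted from the complex of the two partners. By bond order is meant the Wiberg bond order in the IAO basis, by charge the IAO charge.

We walk from the reactant end. Keep your eye on the two pairs of carbon atoms that are to be joined, on their distances and bond orders, and on the energy beside them. In the calculation, at 26% of the stretch of the path in which the bonds change the electronic energy at B3LYP-D3(BJ)/def2-SVP in the gas phase is 7.3 kcal/mol above the complex of the two partners, with C5-C1 at 2.72 Å (bond order 0.12), C6-C9 at 2.39 Å (0.20).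

Next we look for the top of the climb, the saddle point on the path. The transition state lies at 39% of the stretch of the path in which the bonds change, and judged by how far the bond changes have come, the transition state is early. The computed climb to that top comes out as a barrier in electronic energy above the complex of the two partners at B3LYP-D3(BJ)/def2-SVP in the gas phase that comes to 9.2 kcal/mol. Beside it stands a barrier in electronic energy above the complex of the two partners at ωB97M-V/def2-TZVP//B3LYP-D3(BJ)/def2-SVP in the gas phase that comes to 12.1 kcal/mol.

Now back to the two new bonds. C6-C9 is further along than C5-C1 at the transition state. Follow each bond on its own along the stretch. C6-C9 reaches half of its change at 44% of the stretch of the path in which the bonds change, and C5-C1 reaches half of its change at 63% of that stretch. How many stages does the path have, then? The path has a single stage.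

Now step to the other side of the top and read the same two pairs of atoms again, with the energy beside them. There, at 76% of the stretch of the path in which the bonds change the electronic energy at B3LYP-D3(BJ)/def2-SVP in the gas phase is 9.6 kcal/mol below the complex of the two partners, with C5-C1 at 2.18 Å (bond order 0.59), C6-C9 at 1.62 Å (0.92). The point at 76% of that stretch is not the path's end: its energy stands 25.1 kcal/mol above the minimum at the product end of the path. The step as a whole has a reaction energy in electronic energy between the minima at the two ends of the path at B3LYP-D3(BJ)/def2-SVP in the gas phase that comes to -34.7 kcal/mol. With the geometries unchanged, a better level, ωB97M-V/def2-TZVP, gives this step a reaction energy of -44.2 kcal/mol.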